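Take the drawing as a bench chemist would: `[c:6]1c(c(ccc1[C@H]1CC(=O)Nc2c1cccc2)OC)OC[CH:2]=[CH2:3]>>c1cc2c(NC(C[C@@H]2c2[c:6]3[C@@H:2]([CH2:3])COc3c(OC)cc2)=O)cc1`. C6 is the benzene ring carbon with the open valence. One of its ring neighbours carries the cyclic amide substituent, and the other carries the ether oxygen of the allyl group. Past that oxygen comes a methylene, then C2, doubly bonded to the terminal C3. The new bond is C2-C6, and C3-C2 becomes a single bond in the product, where C3 carries the unpaired electron. In kind, the step is an attack of an aryl radical on an allyl group that makes a five-membered ring.

The forecaster reasoned that an unpaired electron in an in-plane orbital would make the aryl radical highly reactive. It expected that trading the alkene pi bond for a new carbon-carbon bond would release much energy, so the transition state should be early. The short tether should hold the alkene near the radical centre. Freezing the allyl rotors should add an entropic penalty to the free energy barrier. A forming bond should stay long at an early transition state.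

Now the geometry. The alkene bond shows a C3-C2 separation of 1.32 Å at the path's reactant end. The saddle point has C2-C6 at 2.30 Å in the transition structure and C3-C2 measuring 1.35 Å in the transition state. The guess of 2.29 Å for C2-C6 is 0.01 Å shorter than the calculated value. The product has C2-C6 measuring 1.53 Å at the product end and C3-C2 measuring 1.49 Å at the path's product end.

Next, the height of the step. The zero is the minimum on the reactant side, with gas-phase free energy (298 K and 1 atm, low modes after Grimme). Energies and structures come from a neural network potential named OrbMol v2. The ring closure carries a barrier of 5.0 kcal/mol. The blind forecast of 7.0 kcal/mol for the barrier lies 2.0 kcal/mol over the calculated value. For the whole step the computation yields a -27.9 kcal/mol reaction energy, between the minima at either end. The path was followed from one initial conformer. The potential mimics ωB97M-V with def2-TZVPD.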